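`C[C:6](Cl)=[C:3]=O.CC(C(C)C)=[C:2]=[O:5]`

Two bonds have to be made here: C6-C2 forms and C3-O5 forms. Nothing is cut outright, yet two double bonds go: C6-C3 drops to a single bond and C2-O5 drops to a single bond.

Now the two starting materials. One is `C[C:6](Cl)=[C:3]=O`, a ketene. Its end carbon C6 carries a methyl group and a chlorine, and its central carbon C3 carries the ketene oxygen, which has no label and gains no new bond. The other is `CC(C(C)C)=[C:2]=[O:5]`, also a ketene. Here the labels sit elsewhere along the chain: C2 is the central carbon and O5 is the oxygen on it. The end carbon next to C2 has no label and carries a methyl group and an isopropyl group. So the two molecules are used at different places: one at its end carbon and central carbon, the other at its central carbon and oxygen. None of the four labelled atoms carries a hydrogen.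

The product is `C/C(C(C)C)=[C:2]1/[C@@:6](C)(Cl)[C:3](=O)[O:5]1`. It holds a four-membered ring of three carbons and one oxygen. Going round that ring, O5 is joined to C2, C2 to C6, C6 to C3, and C3 to O5. C6 keeps its methyl group and its chlorine, and it now stands between C2 and C3. Its four substituents are all different, and the product is drawn with a single configuration at this carbon. C3 keeps its unlabelled oxygen as a carbonyl group on the ring. C2 carries a double bond out of the ring to the unlabelled carbon, which still bears the methyl group and the isopropyl group. That double bond is drawn with one fixed geometry.

As drawn, this reaction is a [2+2] cycloaddition of two ketenes to a 4-alkylidene beta-lactone (the diketene type); a card of that class is counted over 37 such reactions that we have computed ourselves, each with a path that joins its two ends; all of them pair two disubstituted ketenes. The level is ωB97M-V/def2-TZVP//B3LYP-D3(BJ)/def2-SVP in the gas phase, the energies are electronic, and a barrier counts from the separated molecules. On the card the middle eight tenths of the barriers run from 12.7 kcal/mol to 23.3 kcal/mol, around a median of 16.9 kcal/mol. Tried on its own members, each left out in turn, the median of the others misses the calculated barrier by 3.6 kcal/mol on the mean; 38% of these estimates lie within two kcal/mol. For this reaction the estimate, the median of the other members, is 16.8 kcal/mol. Its calculated barrier is 21.6 kcal/mol. Among the card's barriers this one lies inside the span that holds eight of ten. The estimate came out 4.8 kcal/mol too low, a miss larger than the card's mean error of 3.6 kcal/mol. At the saddle point, for C6-C2 eight of ten of the card's reactions have 1.76 Å to 2.11 Å, the card estimates 1.99 Å, and the calculation gives 2.01 Å; for C3-O5 eight of ten of the card's reactions have 2.18 Å to 2.48 Å, the card estimates 2.36 Å, and the calculation gives 2.17 Å. As judged by how far its bonds have changed, the saddle point is early.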